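In the reaction as drawn, `C[C:3](=[CH2:6])[N-:7][N+:8]#[C:2]C(F)F>>C[C:3]1=[N:7][N:8]=[C:2](C(F)F)[CH2:6]1`, a difluoromethyl group sits on C2, a methyl group on C3, and two hydrogens on C6. As drawn, from left to right, this step is a 1,5-electrocyclisation of an N-vinyl nitrile imine. The reactant `[CH2:6]=[C:3](C)[N-:7][N+:8]#[C:2]C(F)F` is an open chain: C6 is a methylene end, double-bonded to C3; C3 is singly bonded to N7, which carries the formal negative charge; N7 is bonded to N8, which carries the formal positive charge; and N8 is triple-bonded to C2. The product `C[C:3]1=[N:7][N:8]=[C:2](C(F)F)[CH2:6]1` is a five-membered ring of C2, C6, C3, N7 and N8, with no formal charges. C2-C6 is the new bond on the product side, and it joins the two ends of the chain. No bond breaks. C3-C6 drops to a single bond. N7-C3 rises to a double bond. C2-N8, triple in the reactant, is a double bond in the product. A reaction energy is the difference between the reactant and the product, each at its lowest located minimum; one set of geometries, optimised at B3LYP-D3(BJ)/def2-SVP, serves both levels; all energies are electronic energies in the gas phase. This step's reaction energy is -42.8 kcal/mol at B3LYP/def2-SVP and -43.5 kcal/mol at B3LYP-D3(BJ)/def2-SVP: the reaction energy shifts by -0.7 kcal/mol. In this class, with 133 steps counted, the shift has a median of -1.5 kcal/mol, eight of ten from -2.1 kcal/mol to -0.7 kcal/mol; among those counted, this step lies at the upper end of that span. For a further step in this class, take 1.5 kcal/mol off the value at B3LYP/def2-SVP, and the result estimates that step's reaction energy at B3LYP-D3(BJ)/def2-SVP, with a margin of 0.8 kcal/mol, as far as that span reaches from the median; it is the shift's spread that the margin measures: how near either level comes to the true value is another matter. Worked on this step, -42.8 kcal/mol less 1.5 kcal/mol makes -44.3 kcal/mol; the calculation at B3LYP-D3(BJ)/def2-SVP has -43.5 kcal/mol; the two values lie 0.8 kcal/mol apart, inside the margin. With the geometries unchanged, a better level, ωB97M-V/def2-TZVP, gives this step a reaction energy of -55.6 kcal/mol.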